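`C[N-:3][N+:6]#[C:1]C(F)(F)F.CC(=O)N(C)C[C:2]#[CH:8]`

Two new bonds have to be made, C1-C8 and N3-C2, and the drawing marks none for breaking. The reaction as drawn is `C[N-:3][N+:6]#[C:1]C(F)(F)F.CC(=O)N(C)C[C:2]#[CH:8]>>CC(=O)N(C)C[c:2]1[n:3](C)[n:6][c:1](C(F)(F)F)[cH:8]1`. The step drawn here, read from left to right, is a 1,3-dipolar cycloaddition of a nitrile imine to an alkyne.

In the nitrile imine the chain starts at N3, which bears a methyl group and the formal negative charge. It runs on to N6, which bears the formal positive charge, and reaches C1 along a triple bond. C1 bears the trifluoromethyl group. In the alkyne, C8 is the terminal carbon and carries hydrogen, while C2 carries a methylene group that leads to the amide nitrogen. The new bond C1-C8 joins the carbon end of the nitrile imine to the terminal alkyne carbon, and the new bond N3-C2 joins its nitrogen end to the inner alkyne carbon.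

The drawn product holds a five-membered ring that runs from C2 through N3, N6, C1 and C8 back to C2. In this ring N3 keeps its methyl group, C1 its trifluoromethyl group, C2 its methylene group and C8 its hydrogen. Both triple bonds of the drawing, C1-N6 and C8-C2, stand in that ring in the product.

Two conventions govern the path. For the energies, unless something else is named, an energy here is an electronic energy at B3LYP-D3(BJ)/def2-SVP in the gas phase, and a barrier is counted from the complex of the two partners. For the bonds, by bond order is meant the Wiberg bond order in the IAO basis.

Where along the path does the transition state lie? The transition state is reached at 19% of the stretch of the path in which the bonds change. In the calculation, that saddle point carries a barrier of 9.8 kcal/mol at B3LYP-D3(BJ)/def2-SVP in the gas phase, in electronic energy, above the complex of the two partners. The same saddle point also carries a barrier of 11.3 kcal/mol at ωB97M-V/def2-TZVP//B3LYP-D3(BJ)/def2-SVP in the gas phase, in electronic energy, above the complex of the two partners.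

How far have the two forming bonds come at that point? Early or late is judged here by the bond orders: on average the two forming bonds have come 14% of their way at the transition state (early under 40%, late over 60%), which makes it early; the place on the way, in per cent of the stretch, is a second measure.

Do the two new bonds change together or one after the other? Along the path C1-C8 changes before N3-C2. Along the path the bonds change in one stage.

The pairs to watch along the path are C1 with C8 and N3 with C2. 49% of the way along the stretch of the path in which the bonds change the electronic energy at B3LYP-D3(BJ)/def2-SVP in the gas phase lies 8.8 kcal/mol below the complex of the two partners; C1-C8 measures 1.78 Å (bond order 0.80), N3-C2 measures 2.26 Å (0.50).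

The same pairs, C1 with C8 and N3 with C2, come back at the next point: 97% of the way along that stretch the energy lies at -80.2 kcal/mol; C1-C8 measures 1.45 Å (bond order 1.25), N3-C2 measures 1.50 Å (1.15).

From the point at 97% of that stretch the energy has 29.5 kcal/mol yet to fall to the minimum at the product end of the path. The step as drawn has a -109.7 kcal/mol reaction energy at B3LYP-D3(BJ)/def2-SVP in the gas phase, in electronic energy, between the minima at the two ends of the path.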